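In this case the forecaster could see the drawn reactant `[H]/N=[c:5]1\o[c:6](C)[c:4](C)[n:7]1C` and the drawn product `[H]/N=[C:5]1\O[C:6]1(C)/[C:4](C)=[N:7]/C`, the list of bonds that change, the level, the medium and the question put to it. Withheld from it was every number of the calculation. The structures themselves are plain enough. The reactant is a five-membered ring of C5, the ring oxygen, C6, C4 and N7. C5 carries the exocyclic imine, and methyl groups stand on C4, C6 and N7. In the product a three-membered ring joins C5, the oxygen and C6. The exocyclic imine stays on C5, and N7 now stands in a side-chain imine at C4. C5-C6 is the bond that forms and N7-C5 is the bond that breaks.

The forecaster reasoned that the reactant should be stabilized by delocalization over the ring and by its methyl groups. It expected the product to pay for its small ring, with the exocyclic double bond at C5 adding to that cost. The forecaster argued that the conjugation should be broken into two isolated imines. It also reasoned that breaking a partly double carbon-nitrogen bond inside a conjugated ring should be costly. The forecaster concluded that the step should be strongly uphill, and it inferred a figure for the barrier from those costs. The transition state was expected to be late, lying toward the product. At that point C5-C6 should already be fairly short and N7-C5 should be stretched beyond its normal length, with N7-C5 expected to be the longer of the two.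

The energies come first. Throughout, barriers are counted from the minimum at the reactant end of the path; unless something else is named they are given in electronic energy, in the gas phase, at ωB97M-V/def2-TZVP//B3LYP-D3(BJ)/def2-SVP. For the overall change the calculation gives a reaction energy of 38.5 kcal/mol in electronic energy between the minima at the two ends of the path at ωB97M-V/def2-TZVP//B3LYP-D3(BJ)/def2-SVP in the gas phase. The computed profile of the step carries an 88.2 kcal/mol barrier in electronic energy above the minimum at the reactant end of the path at ωB97M-V/def2-TZVP//B3LYP-D3(BJ)/def2-SVP in the gas phase. The blind forecast of 55.0 kcal/mol for the barrier in electronic energy above the minimum at the reactant end of the path at ωB97M-V/def2-TZVP//B3LYP-D3(BJ)/def2-SVP in the gas phase was 33.2 kcal/mol too low.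

The geometry comes next. On the forming side the optimised structures have C5-C6 measuring 1.45 Å at the product end of the path and C5-C6 measuring 1.70 Å at the transition state. The forecast of 1.92 Å for C5-C6 was 0.22 Å too long. On the breaking side the path starts from N7-C5 measuring 1.38 Å at the reactant end of the path and reaches N7-C5 measuring 1.87 Å at the transition state. The forecast of 2.05 Å for N7-C5 was 0.18 Å too long.

There remains the question of how far the bonds have come, and for this the bond orders are of Wiberg's kind, in the IAO basis and the charges are IAO charges, at B3LYP-D3(BJ)/def2-SVP. The computed structure carries a bond order of 0.54 for C5-C6 at the transition state and a bond order of 0.46 for N7-C5. For the other two bonds of the list it carries a bond order of 1.60 for N7-C4 and a bond order of 1.16 for C6-C4. The charges on the atoms of the breaking bond are 0.40 e on C5 at the reactant end of the path and 0.41 e on C5 at the transition state. Beside them stand -0.15 e on N7 at the reactant end of the path and -0.19 e on N7 at the transition state. C5-C6 stands at 56% of its change in bond order, and N7-C5 stands at 60% of its change in bond order. At the transition state, N7-C5 and C5-C6 are about equally far along. The two forming and breaking bonds have made 58% of their change in bond order on average at the transition state. Along the path the bonds change in one stage. On the position of the saddle point along the path, the blind forecast that the transition state would be late does not hold: the saddle point is central.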